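`C[N+:6](=[CH2:7])[N-:5]C(=O)C(F)(F)F.N#CC[C:1]#[CH:3]>>C[N:6]1[CH2:7][C:1](CC#N)=[CH:3][N:5]1C(=O)C(F)(F)F`

`C[N+:6](=[CH2:7])[N-:5]C(=O)C(F)(F)F.Clc1ccc([C:1]#[CH:3])cc1>>C[N:6]1[CH2:7][C:1](c2ccc(Cl)cc2)=[CH:3][N:5]1C(=O)C(F)(F)F`

Taken from left to right as drawn, each of the two reactions is a 1,3-dipolar cycloaddition of an azomethine imine to an alkyne.

The single change between the two structures is the group on C1: the cyanomethyl member bears a cyanomethyl group there, the 4-chlorophenyl member a 4-chlorophenyl group. In each member the left-hand side holds two separate molecules. One is the azomethine imine, the same in both members: N6 carries a formal positive charge, a methyl group and a double bond to the methylene carbon C7, and N5, bound to N6, carries a formal negative charge and the trifluoroacetyl group. The other is a terminal alkyne with a triple bond between C1 and C3, where C3 bears the hydrogen and C1 the varied group. The right-hand side of each member is one neutral molecule, a five-membered ring of N5, N6, C7, C1 and C3. Two bonds are new there: C7-C1 and N5-C3 form. C7-N6 drops to a single bond, and C1-C3 drops to a double bond. The two formal charges are gone. Both sides carry the varied group on C1 itself, an atom whose bonds change: on the left-hand side it is an alkyne carbon, on the right-hand side a ring carbon bound to C7 and double-bonded to C3. In the cyanomethyl member a methylene carbon joins the group to C1, and the cyano group stands on that methylene carbon. In the 4-chlorophenyl member a carbon of the benzene ring joins the group to C1, and the chlorine stands para to that carbon.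

The structures of reactants and products were optimised once, in the gas phase, and both media use them; lower means further towards the negative; at 1.0 kcal/mol or less apart, two reaction energies are too close to call; only the medium changes; the reaction energies stay electronic and at B3LYP-D3(BJ)/def2-SVP; for both members the reaction energy is taken between the separate, relaxed molecules of the two sides, right-hand side less left-hand side. In the gas phase the reaction energy of the cyanomethyl member is -62.9 kcal/mol and that of the 4-chlorophenyl member -61.6 kcal/mol: a difference of 1.3 kcal/mol, and the cyanomethyl member lies lower. For the reaction energy in a conductor-like polarizable continuum model of acetonitrile the calculation returns -57.4 kcal/mol for the cyanomethyl member and -56.6 kcal/mol for the 4-chlorophenyl member, 0.8 kcal/mol from each other: no lower member is named. The difference, the 4-chlorophenyl member's reaction energy less the cyanomethyl member's, is itself a reaction energy: that of a formal exchange, the 4-chlorophenyl member's reaction run forwards and the cyanomethyl member's run backwards. The shifts from the gas phase to the conductor-like model of acetonitrile are +5.5 kcal/mol (the cyanomethyl member) and +5.0 kcal/mol (the 4-chlorophenyl member); the difference reads +1.3 kcal/mol in the gas phase and +0.8 kcal/mol in the conductor-like model of acetonitrile and so changes by 0.5 kcal/mol. The count for this class covers 263 pairs built from 257 reactions: the median sizes are 5.7 kcal/mol for the shift of a reaction energy and 0.6 kcal/mol for the change of a difference; in eight pairs out of ten the change stays at 1.3 kcal/mol or less; for the 197 pairs that can be ranked in the gas phase, the ranking in the conductor-like model of acetonitrile is the same in 179, reversed in none and too close to call in 18; this pair was itself counted for the class. For one more pair from the class, the difference in the gas phase serves as the estimate in the conductor-like model of acetonitrile, to within 1.3 kcal/mol eight times out of ten; the ranking is kept in 179 of 197 ranked pairs; for a single reaction energy the median shift is 5.7 kcal/mol: at least twice a difference's 0.6 kcal/mol; the counts compare one setting with the other and give no verdict on the continuum model. For this pair the rule is off by 0.5 kcal/mol, a miss within the 1.3 kcal/mol that covers eight pairs in ten; the ranking that can be given in the gas phase, with the cyanomethyl member lower, is too close to call in the conductor-like model of acetonitrile.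

How often such an estimate holds was counted on some computed cases of the class; for further cases it may hold less often.

The gas-phase reaction energies are better taken from ωB97M-V/def2-TZVP, which on the same geometries gives -60.2 kcal/mol for the cyanomethyl member and -58.4 kcal/mol for the 4-chlorophenyl member.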